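The fluoro member: `F[C:4]([CH:9]=[CH2:8])=[CH2:7].CO/[CH:2]=[CH:5]/[N+](=O)[O-]>>CO[C@H:2]1[CH2:8][CH:9]=[C:4](F)[CH2:7][C@@H:5]1[N+](=O)[O-]`

The methyl member: `C[C:4]([CH:9]=[CH2:8])=[CH2:7].CO/[CH:2]=[CH:5]/[N+](=O)[O-]>>CO[C@@H:2]1[CH2:8][CH:9]=[C:4](C)[CH2:7][C@H:5]1[N+](=O)[O-]`

Taken from left to right as drawn, the one reaction is a Diels-Alder reaction and so is the other.

One group separates the two reactions: on C4 the fluoro member carries a fluorine atom and the methyl member a methyl group. The left-hand side of each reaction holds two molecules. One is an open chain of four carbons, C7, C4, C9 and C8 in that row, with two double bonds, C4-C7 and C8-C9, joined through the single bond C9-C4. The other is an alkene whose double bond C2-C5 bears a methoxy group on C2 and a nitro group on C5. The right-hand side of each reaction is one molecule, a ring of six carbons in the order C2, C8, C9, C4, C7, C5. In both reactions the right-hand side has two bonds that the left-hand side lacks, C8-C2 and C7-C5, and these close the ring. No link between two atoms is gone altogether: C4-C7, C8-C9 and C2-C5 each drop to a single bond, and C9-C4 rises to a double bond. On each side the changed group sits on C4, an atom whose bonds change. Neither new bond ends on C4, and C4 is bonded to C7, one end of the new bond C7-C5.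

The four numbers rest on the structures optimised at B3LYP-D3(BJ)/def2-SVP; a difference of 1.0 kcal/mol or less is too close to call; above that, the lower reaction energy is the more negative or less positive one; either member's reaction energy is a difference between the separate, relaxed molecules of the two sides: right-hand side less left-hand side; only the level changes; the reaction energies stay electronic and in the gas phase. At B3LYP-D3(BJ)/def2-SVP the reaction energy of the fluoro member is -42.0 kcal/mol and that of the methyl member -43.8 kcal/mol: the methyl member is lower in reaction energy by 1.8 kcal/mol. The fluoro member has a reaction energy of -34.7 kcal/mol at B3LYP-D3(BJ)/def2-TZVP, the methyl member one of -36.4 kcal/mol: the methyl member is lower in reaction energy by 1.7 kcal/mol. On paper, the methyl member's reaction forwards and the fluoro member's backwards add up to an exchange, whose energy is the methyl member's reaction energy less the fluoro member's. From B3LYP-D3(BJ)/def2-SVP to B3LYP-D3(BJ)/def2-TZVP, +7.3 kcal/mol is the shift of the fluoro member's reaction energy and +7.4 kcal/mol that of the methyl member's; the difference between the two changes by 0.1 kcal/mol, from -1.8 kcal/mol to -1.7 kcal/mol. From 3,825 reactions of this class 3,580 pairs were formed and counted: the median sizes are 7.7 kcal/mol for the shift of a reaction energy and 0.4 kcal/mol for the change of a difference; in eight pairs out of ten the change stays at 0.9 kcal/mol or less; of 2,304 pairs with a lower member at B3LYP-D3(BJ)/def2-SVP, that member is still the lower at B3LYP-D3(BJ)/def2-TZVP in 2,049, the other one in 27, and the call is too close in 228; that count includes this pair. For one more pair from the class, no correction is applied: the difference at B3LYP-D3(BJ)/def2-SVP is taken over at B3LYP-D3(BJ)/def2-TZVP, and eight times out of ten that misses by 0.9 kcal/mol or less; the lower member stays the lower in 2,049 of 2,304 pairs that can be ranked; one reaction energy alone shifts by 7.7 kcal/mol in the median, at least double the 0.4 kcal/mol of a difference; the 0.9 kcal/mol reflects how the differences scatter, not how accurate either level is. Held against that rule, this pair's difference changes by 0.1 kcal/mol, within the rule's 0.9 kcal/mol; the methyl member stays the lower member, at B3LYP-D3(BJ)/def2-SVP and at B3LYP-D3(BJ)/def2-TZVP.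

How often such an estimate holds was counted on some computed cases of the class; for further cases it may hold less often.

The reaction energies are better taken from ωB97M-V/def2-TZVP, which on the same geometries gives -44.6 kcal/mol for the fluoro member and -46.1 kcal/mol for the methyl member.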